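I start with the drawn structures. The first molecule is `N#C[C:3]#[N+:5][O-:8]`. Its reacting carbon C3 carries a cyano group and is bonded to N5, which bears a formal positive charge. O8 sits at the end with a formal negative charge. The second molecule is `[CH2:1]=[C:6](C=O)CC`. Its carbon C6 carries an ethyl group and a formyl group. C1 is a plain methylene end.

Now the bonds. C3-C6 forms. O8-C1 forms. That closes a ring of five atoms, and the product is `CC[C@:6]1(C=O)[CH2:1][O:8][N:5]=[C:3]1C#N`. C6 ends up with four carbon neighbours. C6-C1 drops to a single bond. C3-N5 drops to a double bond.

How high would the climb be, judged from the structures alone? The forecaster reasoned that the cyano group makes the first molecule very electrophilic. It reasoned that the formyl group lowers the orbitals of the double bond as well. With both partners pulled the same way, the pairing should be less favourable than a matched one. The forecaster also expected the making of a quaternary carbon at C6 to add to the cost. For the reaction energy, the forecaster argued that trading two pi bonds for two sigma bonds and a ring should release a lot of energy. It thought that the lost conjugation of the enal would take a little of that back.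

I fix my convention before any number: energies are given in electronic energy at ωB97M-V/def2-TZVP//B3LYP-D3(BJ)/def2-SVP in the gas phase, unless something else is named, and a barrier is counted from the separated molecules. For the saddle point the calculation finds a barrier of 16.0 kcal/mol in electronic energy above the separated molecules at ωB97M-V/def2-TZVP//B3LYP-D3(BJ)/def2-SVP in the gas phase. On the barrier, the blind forecast of 14.5 kcal/mol for the barrier in electronic energy above the separated molecules at ωB97M-V/def2-TZVP//B3LYP-D3(BJ)/def2-SVP in the gas phase lies 1.5 kcal/mol under the calculated value and counts as a hit. The blind forecast of -45.0 kcal/mol for the reaction energy in electronic energy between the separate, relaxed molecules of the two sides at ωB97M-V/def2-TZVP//B3LYP-D3(BJ)/def2-SVP in the gas phase lies 1.1 kcal/mol over the calculated value and counts as a hit.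

Next I walk through the kinds of energy. Zero-point energy is the vibrational energy that a molecule keeps even in its ground vibrational state. With it included, going from electronic energy to electronic energy with zero-point energy at B3LYP-D3(BJ)/def2-SVP in the gas phase moves the barrier, counted from the separated molecules, by 0.0 kcal/mol, which counts as about the same. One kind further, going from electronic energy to enthalpy at B3LYP-D3(BJ)/def2-SVP in the gas phase moves the barrier, counted from the separated molecules, by 0.3 kcal/mol, which counts as about the same. Then free energy, where going from electronic energy to free energy (harmonic, 1 atm) at B3LYP-D3(BJ)/def2-SVP in the gas phase raises the barrier, counted from the separated molecules, by 11.0 kcal/mol. With the low modes treated after Grimme I get a barrier of 27.6 kcal/mol in free energy (low modes after Grimme, 1 atm) above the separated molecules at ωB97M-V/def2-TZVP//B3LYP-D3(BJ)/def2-SVP in the gas phase. The standard state is the next setting, and there the same saddle point has a barrier of 25.7 kcal/mol in free energy (low modes after Grimme, 1 M) above the separated molecules at ωB97M-V/def2-TZVP//B3LYP-D3(BJ)/def2-SVP in the gas phase.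

Finally, from where do I count? Starting from the complex of the two partners, the optimised structures yield a barrier of 17.3 kcal/mol in electronic energy above the complex of the two partners at ωB97M-V/def2-TZVP//B3LYP-D3(BJ)/def2-SVP in the gas phase. At the level of the geometry, counted from the complex of the two partners the barrier in electronic energy at B3LYP-D3(BJ)/def2-SVP in the gas phase is 2.5 kcal/mol higher than counted from the separated molecules. One caution: in a basis of this size each partner borrows the other's basis functions once the two are close, which lowers the complex and the transition state by a few kcal/mol against the separated molecules (basis-set superposition).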